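What sits on the reacting atoms? In `C=C(C)[C:4](O)([OH:2])[CH3:1]` the carbon C4 carries two hydroxyl groups, the methyl group C1 and an isopropenyl group, and H2 is the hydrogen of the hydroxyl group on O2. The partner `[O:5]=[CH2:9]` is a bare carbonyl group: C9 is doubly bonded to O5 and holds two hydrogens. The change as drawn is `[O:5]=[CH2:9].C=C(C)[C:4](O)([OH:2])[CH3:1]>>C=C(C)[C:4](O)=[O:2].[OH:5][CH2:9][CH3:1]`.

Now set the two sides against each other. C9-C1 forms and O5-H2 forms, while C1-C4 breaks and H2-O2 breaks. C4-O2 rises to a double bond, and C9-O5 drops to a single bond. So the methyl group has to pass from C4 to C9, and H2 has to pass from O2 to O5. The second hydroxyl group and the isopropenyl group stay on C4, which leaves `C=C(C)C(=O)O` and, from the carbonyl partner, `CCO`. All of these changes belong to one step, and at its saddle point the reacting atoms form a ring of six atoms.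

What has to be known before anyone quotes a barrier for this step? Where the geometries come from, to begin with. The saddle point and the minima on both sides were optimised at B3LYP-D3(BJ)/def2-SVP in gas phase, and every other level here is a single point on those geometries. That leaves two open questions: which way does the barrier shift with each change of level, and by how much? Energies are given in electronic energy at B3LYP-D3(BJ)/def2-SVP in the gas phase, unless something else is named, and a barrier is counted from the separated molecules.

The first check keeps the basis set of the geometry's own level and changes the name of the method. Going from B3LYP-D3(BJ)/def2-SVP to B3LYP/def2-SVP//B3LYP-D3(BJ)/def2-SVP, in electronic energy in the gas phase, raises the barrier, counted from the separated molecules, by 5.7 kcal/mol. What happens when method and basis set are both replaced? Going from B3LYP-D3(BJ)/def2-SVP to M06-2X/def2-TZVP//B3LYP-D3(BJ)/def2-SVP, in electronic energy in the gas phase, raises the barrier, counted from the separated molecules, by 10.6 kcal/mol. And with a further method on that same triple-zeta basis set? Going from B3LYP-D3(BJ)/def2-SVP to ωB97M-V/def2-TZVP//B3LYP-D3(BJ)/def2-SVP, in electronic energy in the gas phase, raises the barrier, counted from the separated molecules, by 12.2 kcal/mol.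

Those are differences, and a sceptic also wants the barriers themselves, level by level. The step starts from a barrier of 48.4 kcal/mol in electronic energy above the separated molecules at B3LYP-D3(BJ)/def2-SVP in the gas phase. Taking the levels in the same order, the calculation has a barrier of 54.1 kcal/mol in electronic energy above the separated molecules at B3LYP/def2-SVP//B3LYP-D3(BJ)/def2-SVP in the gas phase. Next comes a barrier of 59.0 kcal/mol in electronic energy above the separated molecules at M06-2X/def2-TZVP//B3LYP-D3(BJ)/def2-SVP in the gas phase. The last of the four is a barrier of 60.6 kcal/mol in electronic energy above the separated molecules at ωB97M-V/def2-TZVP//B3LYP-D3(BJ)/def2-SVP in the gas phase.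

One question remains: what lies between the two ends of the step, once the saddle point is left aside? The same four levels answer it, again in the same order. The geometry's own level brings a -23.3 kcal/mol reaction energy in electronic energy between the separate, relaxed molecules of the two sides at B3LYP-D3(BJ)/def2-SVP in the gas phase. The single points then give a -25.5 kcal/mol reaction energy in electronic energy between the separate, relaxed molecules of the two sides at B3LYP/def2-SVP//B3LYP-D3(BJ)/def2-SVP in the gas phase. After that stands a -21.7 kcal/mol reaction energy in electronic energy between the separate, relaxed molecules of the two sides at M06-2X/def2-TZVP//B3LYP-D3(BJ)/def2-SVP in the gas phase. The list closes with a -21.4 kcal/mol reaction energy in electronic energy between the separate, relaxed molecules of the two sides at ωB97M-V/def2-TZVP//B3LYP-D3(BJ)/def2-SVP in the gas phase.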